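Bonds to make in `C[N-:8][N+:4]#[C:1]c1ccc([N+](=O)[O-])cc1.OC[C:6]#[CH:3]>>C[n:8]1[n:4][c:1](-c2ccc([N+](=O)[O-])cc2)[cH:3][c:6]1CO`: C1-C3 forms and N8-C6 forms, each joining an atom of the first molecule to an atom of the second, and nothing on the drawing breaks outright. The first molecule, neutral overall, has a three-atom chain to keep in mind: C1, N4, N8. N4 carries a formal plus charge and is triple-bonded to C1, while N8 carries a formal minus charge and is singly bonded to N4. C1 bears a benzene ring with a nitro group para to the point of attachment, and N8 bears a methyl group. The second molecule is propargyl alcohol. C3 is the end carbon of its triple bond and holds one hydrogen; C6 is the inner carbon and bears the hydroxymethyl group. Note for later: C1-N4 and C3-C6 are both drawn triple in the starting molecules, and neither is triple in the product. The product holds a new five-membered ring. In it, N8 and C6 are neighbours, C3 sits between C1 and C6, and N4 and N8 have lost their formal charges.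

A card (the numbers of one class's reactions, counted together) of this reaction's class rests on 30 reactions that we have computed ourselves; each is, as drawn, a 1,3-dipolar cycloaddition of a nitrile imine to an alkyne; without exception they pair a nitrile imine with a terminal alkyne; of each the card counts the path that bonds the substituted carbon of the alkyne to the nitrogen end of the dipole. The setting: electronic energy, ωB97M-V/def2-TZVP//B3LYP-D3(BJ)/def2-SVP, the gas phase; a barrier is measured from the separated molecules. 6.0 kcal/mol is the card's median barrier, and 1.4 kcal/mol to 8.8 kcal/mol holds eight of ten of its barriers. As an estimate for a member left out, the median of the others has a mean absolute error of 2.5 kcal/mol; for 47% of the members it lies within two kcal/mol. This reaction's own estimate, made without it, is 6.0 kcal/mol. Calculated, this reaction's barrier is 2.4 kcal/mol. That lies inside the span of the card's middle eight tenths. Estimate and calculation lie 3.6 kcal/mol apart, the estimate too high; on the mean the card errs by 2.5 kcal/mol, so this miss is the larger. At the saddle point, the card has C1-C3 between 2.24 Å and 2.35 Å in eight of ten reactions and estimates 2.30 Å; calculated: 2.24 Å; the card has N8-C6 between 2.45 Å and 2.70 Å in eight of ten reactions and estimates 2.62 Å; calculated: 2.60 Å.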